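`C[C:8]#[N+:4][S-:5].O=C/[CH:7]=[CH:3]/c1ccco1`

Let us start at the board with the groups around the reacting atoms. On the left partner a methyl group sits on C8, and C8 is joined by a triple bond to N4. N4 carries the positive formal charge, and its neighbour S5, at the end of the chain, carries the negative one. On the right partner C7 and C3 are the two carbons of a double bond. C7 bears the formyl group, and C3 bears the furan ring, attached through the ring carbon next to the ring oxygen.

Now we write the whole step out: `C[C:8]#[N+:4][S-:5].O=C/[CH:7]=[CH:3]/c1ccco1>>C[C:8]1=[N:4][S:5][C@@H:3](c2ccco2)[C@@H:7]1C=O`.

As drawn, from left to right, this step is a 1,3-dipolar cycloaddition of a nitrile sulfide to an alkene.

We read across the arrow. C8 is now joined to C7 and S5 is now joined to C3, so two bonds form. C7-C3 drops to a single bond. C8-N4 is drawn triple on the left and double on the right. The drawn product holds a five-membered ring of three carbons, one nitrogen and one sulfur, and the methyl group, the formyl group and the furan ring all stay on it as substituents.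

That leaves us three questions for the board. Where along the path does the transition state lie? How high is it? And do C8-C7 and S5-C3 change together or one after the other?

We need our conventions in place for these. For the energies, barriers are counted from the complex of the two partners; unless something else is named they are given in electronic energy, in the gas phase, at B3LYP-D3(BJ)/def2-SVP. For the bonds, the bond orders are of Wiberg's kind, in the IAO basis and the charges are IAO charges.

So we follow the path from the reactant end and ask where the saddle point comes. In the calculation, the transition state comes at 37% of the stretch of the path in which the bonds change. Judged by how far the bond changes have come, the transition state is early.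

We stop at that spot and look at the two contacts that matter to us, the carbon-carbon one and the sulfur-carbon one. The computed path has it like this: 37% into the stretch of the path in which the bonds change, the electronic energy at B3LYP-D3(BJ)/def2-SVP in the gas phase stands at 11.0 kcal/mol above the complex of the two partners; C8-C7 is 2.16 Å long (bond order 0.31), S5-C3 is 2.69 Å long (0.29).

And how high is that saddle point? For this step we write down an 11.0 kcal/mol barrier in electronic energy above the complex of the two partners at B3LYP-D3(BJ)/def2-SVP in the gas phase. Beside it on the board goes a 13.5 kcal/mol barrier in electronic energy above the complex of the two partners at ωB97M-V/def2-TZVP//B3LYP-D3(BJ)/def2-SVP in the gas phase.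

Next we walk on past the saddle point, keeping our eyes on the same two contacts and on the energy. On the computed path, 75% into the stretch of the path in which the bonds change, the electronic energy at B3LYP-D3(BJ)/def2-SVP in the gas phase stands at 5.1 kcal/mol below the complex of the two partners; C8-C7 is 1.62 Å long (bond order 0.86), S5-C3 is 2.40 Å long (0.64). The point at 75% of that stretch is not the path's end: its energy stands 16.2 kcal/mol above the minimum at the product end of the path. The calculation gives a reaction energy in electronic energy between the minima at the two ends of the path at B3LYP-D3(BJ)/def2-SVP in the gas phase that comes to -21.3 kcal/mol.

Do C8-C7 and S5-C3 change together or one after the other? C8-C7 is half changed at 47% of the stretch of the path in which the bonds change, and S5-C3 is half changed at 54% of that stretch. Over the whole route, the path runs in one stage. For steps of this kind the more reliable ωB97M-V/def2-TZVP puts the reaction energy about 10 kcal/mol lower than B3LYP-D3(BJ)/def2-SVP does, which would make it about -31 kcal/mol for this step.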